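The forecaster thought first of what the drawing holds. That drawing is `CC(C)(C)O[CH2:9][C:1](=[O:6])[N-:8][Br:3]>>CC(C)(C)O[CH2:9][N:8]=[C:1]=[O:6].[Br-:3]`.

As drawn, from left to right, this step is a Hofmann rearrangement of an N-haloamide anion to an isocyanate and a halide ion.

What can be read off it without any calculation? On the left, N8 carries the negative charge and the bromine Br3. C1 carries O6 as a carbonyl group and also C9, a methylene end bearing the tert-butoxy group. On the right, N8 stands between C9 and C1, and the bromine has left as a bromide ion. C9-N8 forms, while C9-C1 and N8-Br3 break.

The forecaster pictured all three changes as one motion. It reasoned that the lone pair on N8 would push the bromide off while C9 began to migrate from C1 to N8. The forecaster pictured C9 bridging C1 and N8 at the transition state. It argued that the oxygen on C9 would donate into that bridging centre and ease the migration. The forecaster assumed that bromide would leave readily from a nitrogen that needed no proton transfer. From these points it inferred a figure for the barrier. The forecaster reasoned that so strongly favourable a step should have an early transition state. It expected N8-Br3 to be stretched well past a normal bond and C9-N8 to be still long.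

Three things have to be known now: the height of the climb, the lengths of the changing bonds, and how far each bond has come.

Before any height can mean anything, its terms must be plain: unless something else is named, an energy here is an electronic energy with zero-point energy at ωB97M-V/def2-TZVP on geometries from B3LYP-D3(BJ)/ma-def2-SVP (with p functions on hydrogen) in a conductor-like polarizable continuum model of water, and a barrier is counted from the minimum at the reactant end of the path; the geometries were optimised in that medium too. The calculation arrives at a barrier of 16.0 kcal/mol in electronic energy with zero-point energy above the minimum at the reactant end of the path at ωB97M-V/def2-TZVP//B3LYP-D3(BJ)/ma-def2-SVP (with p functions on hydrogen) in a conductor-like polarizable continuum model of water. The blind forecast of 19.0 kcal/mol for the barrier in electronic energy with zero-point energy above the minimum at the reactant end of the path at ωB97M-V/def2-TZVP//B3LYP-D3(BJ)/ma-def2-SVP (with p functions on hydrogen) in a conductor-like polarizable continuum model of water was 3.0 kcal/mol too high. How much energy separates the two ends? Next comes a reaction energy in electronic energy with zero-point energy between the minima at the two ends of the path at ωB97M-V/def2-TZVP//B3LYP-D3(BJ)/ma-def2-SVP (with p functions on hydrogen) in a conductor-like polarizable continuum model of water that comes to -42.6 kcal/mol.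

What, then, of the bond to the halogen? The optimised structures have an N8-Br3 distance of 1.96 Å at the reactant end of the path and an N8-Br3 distance of 2.52 Å at the transition state. The forecast of 2.35 Å for N8-Br3 was 0.17 Å too short.

And the bond that C9 makes to N8? The calculation has a C9-N8 distance of 1.45 Å at the product end of the path and a C9-N8 distance of 2.21 Å at the transition state. The forecast of 2.10 Å for C9-N8 was 0.11 Å too short, which counts as a hit.

That leaves C9-C1, with a C9-C1 distance of 1.55 Å at the reactant end of the path and a C9-C1 distance of 1.77 Å at the transition state.

Distances alone leave open how far each bond has travelled, and a further measure is needed. Bond orders are Wiberg bond orders in the IAO basis and charges are IAO charges, at B3LYP-D3(BJ)/ma-def2-SVP (with p functions on hydrogen). The three drawn changes appear as a C9-N8 bond order of 0.18 at the transition state, a C9-C1 bond order of 0.55 and an N8-Br3 bond order of 0.34. The bond order of C9-C1 at the transition state, 0.55, is larger than that of N8-Br3, 0.34. At C1 the calculation has a C1-N8 bond order of 1.78 at the transition state and a C1-O6 bond order of 1.56.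

Where has the negative charge gone? The bromine shows a charge of -0.11 e on Br3 at the reactant end of the path and a charge of -0.67 e on Br3 at the transition state. N8 shows a charge of -0.58 e on N8 at the reactant end of the path and a charge of -0.39 e on N8 at the transition state.

How far has each bond come on its own scale? C9-N8 stands at 17% of its change in bond order. Next, C9-C1 stands at 39% of its change in bond order, and N8-Br3 stands at 62% of its change in bond order. The three forming and breaking bonds have made 39% of their change in bond order on average. As for the ranking of the three, at the transition state, C9-N8 is less advanced than C9-C1, and at the transition state, C9-C1 is less advanced than N8-Br3. Read along the whole path, along the path C9-C1 changes before C9-N8, and along the path C9-N8 lags behind N8-Br3.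

What remains is the look of the saddle point. The blind forecast that the transition state would be early holds: this is an early transition state.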